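Question: which bonds change in `C[C:4]1=[CH:3][C@@H:6](c2ccncc2)[O:2]1>>C[C:4](/[CH:3]=[CH:6]/c1ccncc1)=[O:2]`, and where does the computed barrier of this step stand in its class?

As drawn, from left to right, this step is a four-electron ring opening of a 2H-oxete.

O2-C6 has to break, and no link between atoms that were apart has to be made. O2-C4 rises to a double bond, C3-C6 rises to a double bond, and C4-C3 drops to a single bond. The reactant is a four-membered ring of one oxygen and three carbons, in which O2 bridges C4 and C6. C4 carries a methyl group, and C3, its partner in the ring double bond, carries one hydrogen. C6 is the stereocentre of the reactant; it bears one hydrogen and a pyridine ring, joined through the carbon opposite the ring nitrogen. The product is an open-chain ketone with O2 as its carbonyl oxygen on C4. Its alkene C3-C6 is drawn trans, with the carbonyl carbon C4 and the pyridine ring on opposite sides.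

Barriers are heights above the reactant at its lowest located minimum; one level serves throughout, B3LYP-D3(BJ)/def2-SVP, and the energies are electronic; a solvent model enters by single points alone, on the geometries optimised in the gas phase.

This step has a barrier of 19.0 kcal/mol in a conductor-like polarizable continuum model of acetonitrile and one of 19.3 kcal/mol in the SMD (solvation model based on density) continuum model of acetonitrile: a change of +0.3 kcal/mol.

Among the steps counted for the class, 318 in all, eight of ten shifts lie from +0.1 kcal/mol to +0.5 kcal/mol, around a median of +0.3 kcal/mol; this step belongs to those counted and lies within that span.

Where a further step of this class comes in, its barrier in the conductor-like model of acetonitrile plus 0.3 kcal/mol stands for the one in the SMD model of acetonitrile, the margin being 0.2 kcal/mol, the farthest that the span runs from its median; the margin speaks of the shift alone and leaves open whether either model is right; more than half of the median shift is margin here (0.2 kcal/mol of 0.3 kcal/mol): the direction carries to a further step, the size much less so.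

For the step at hand, 19.0 kcal/mol plus 0.3 kcal/mol gives 19.3 kcal/mol, the very value computed in the SMD model of acetonitrile, to the tenth; the barrier in the conductor-like model of acetonitrile, left as it is, lies 0.3 kcal/mol from the value computed in the SMD model of acetonitrile.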